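Note to self: start with what sits where in `CC(C)C[S:2][O:5][CH2:8][C:7]#[CH:6]>>CC(C)C[S@:2]([CH:6]=[C:7]=[CH2:8])=[O:5]`. On the left, S2 carries an isobutyl group, attached through that group's methylene carbon, and S2 has a single bond to O5. O5 is bonded in turn to C8, a methylene carbon with two hydrogens. C8 is bonded to C7, an alkyne carbon with no hydrogen, and C7 is triply bonded to C6, the terminal alkyne carbon with its one hydrogen. The reactant is an open chain with no formal charges and no drawn stereocentre.

The step drawn here, read from left to right, is a [2,3]-sigmatropic rearrangement of a propargylic sulfenate to an allenyl sulfoxide.

Five atoms take part: S2, O5, C8, C7 and C6. The isobutyl group stays on S2 and its own bonds stay as drawn. Both sides hold the same atoms, so this is one molecule turning into one molecule, with nothing added and nothing lost. C6-S2 forms, a new bond between the sulfur and the terminal alkyne carbon. C8-O5 breaks, which parts the oxygen from the methylene carbon. C6-C7 drops to a double bond, C7-C8 rises to a double bond, and O5-S2 rises to a double bond. At the saddle point the reacting atoms form a ring of five atoms, closed through S2, O5, C8, C7 and C6.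

New in the product is an allene: C7 in the middle, C8 as a methylene end, and C6 bearing one hydrogen and the sulfur. S2 now bears the isobutyl group, C6 and a doubly bonded O5, and it is drawn with one defined configuration.

B3LYP-D3(BJ)/def2-SVP, gas phase, for energies, geometries and harmonic frequencies alike; in this class one molecule passes through the saddle point, and both barriers count from the reactant at its lowest located minimum.

Vibrations keep half a quantum each even at absolute zero: the zero-point energy; its change on the way to the saddle point goes into the barrier.

This reaction's barrier: 21.7 kcal/mol in electronic energy, 20.3 kcal/mol with zero-point energy; the correction is -1.4 kcal/mol.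

66 reactions counted for the class: a median correction of -1.5 kcal/mol, four in five between -1.8 kcal/mol and -1.3 kcal/mol.

For a further reaction of the class: its electronic barrier less 1.5 kcal/mol, margin 0.3 kcal/mol: enough in at least four of five counted reactions.

Here: 20.2 kcal/mol with the median correction, 20.3 kcal/mol by the calculation: 0.1 kcal/mol apart, inside the margin.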